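`C/[CH:6]=[CH:1]/[CH:2]=[CH2:5].O=C1C=CC(=O)[CH:4]=[C:3]1Cl`

You asked: when the group on C6 of this diene is changed, which other quantity changes along with the barrier?

Let us begin with two members side by side, the methyl member and the trifluoromethyl member. The methyl member joins the diene `C=C/C=C/C` to the chloroquinone `O=C1C=CC(=O)C(Cl)=C1`, and with labels on the reacting atoms its reaction is `C/[CH:6]=[CH:1]/[CH:2]=[CH2:5].O=C1C=CC(=O)[CH:4]=[C:3]1Cl>>C[C@@H:6]1[CH:1]=[CH:2][CH2:5][C@@:3]2(Cl)C(=O)C=CC(=O)[C@@H:4]12`. The trifluoromethyl member brings the diene `C=C/C=C/C(F)(F)F` to that same chloroquinone. Keep the labels in front of you, because everything that comes next is said in them.

Read the reaction as drawn. The diene chain runs C5, C2, C1, C6: C5 is the methylene end, and C6 is the end that carries the group. On the chloroquinone, C3 bears the chlorine and C4 bears a hydrogen. Two new bonds form, C5-C3 and C6-C4, and the two molecules are then joined through both ends of the diene. In the same step, C2-C1 rises to a double bond. C5-C2, C1-C6 and C3-C4 each drop to a single bond. At the transition state the reacting atoms C1, C2, C5, C3, C4 and C6 form a ring of six atoms, and this ring size is common to all four members.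

Now look at what differs. The other two members are the bromo member, with the diene `[CH2:5]=[CH:2]/[CH:1]=[CH:6]/Br`, and the fluoro member, with the diene `[CH2:5]=[CH:2]/[CH:1]=[CH:6]/F`. In each of the four, the varied group stands directly on a reacting atom, the carbon that is to bond with C4. As drawn, the members fall into two pairs. In the bromo and fluoro members a halogen atom is bonded to C6, and in the methyl and trifluoromethyl members a carbon atom is. The chloroquinone, the bonds that form and the size of the ring stay as they are throughout.

That leaves several open questions. How high is each barrier? Does the reaction energy change from member to member along with it? What about the two distances at the transition state, and the charge on C6? We will take them one at a time.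

What follows is electronic energy at ωB97M-V/def2-TZVP on geometries from B3LYP-D3(BJ)/def2-SVP in the gas phase wherever nothing else is named, with each barrier counted from the separated molecules. Each member's transition state is the exo one; the endo paths are not compared here. The four members cover a range of 5.9 kcal/mol between the lowest and the highest value of the barrier in electronic energy above the separated molecules at ωB97M-V/def2-TZVP//B3LYP-D3(BJ)/def2-SVP in the gas phase in the series. In rising order of the barrier in electronic energy above the separated molecules at ωB97M-V/def2-TZVP//B3LYP-D3(BJ)/def2-SVP in the gas phase: the methyl member, 15.9 kcal/mol; the fluoro member, 18.6 kcal/mol, and the bromo member, 19.4 kcal/mol, about the same; the trifluoromethyl member, 21.8 kcal/mol. Keep this order beside you, and hold each new list against it as you read, along with the two pairs from the drawings.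

Start with the two sides of the reaction, reactants and product. How does the reaction energy run across the members? In rising order of the reaction energy in electronic energy between the separate, relaxed molecules of the two sides at ωB97M-V/def2-TZVP//B3LYP-D3(BJ)/def2-SVP in the gas phase: the methyl member, -44.7 kcal/mol, and the bromo member, -44.4 kcal/mol, and the fluoro member, -44.3 kcal/mol, and the trifluoromethyl member, -43.8 kcal/mol, about the same.

Next comes the transition state itself. One convention is needed here: bond orders are Wiberg bond orders in the IAO basis and charges are IAO charges, at B3LYP-D3(BJ)/def2-SVP. How far has the reaction come at that point? The transition state is early in all four members.

Two distances deserve a look there, one for each new bond. Take the bond at the methylene end, the one between C5 and the chlorine-bearing C3. In rising order of the length of C5-C3 at the transition state: the methyl member, 2.17 Å, and the bromo member, 2.19 Å, about the same; the fluoro member, 2.25 Å, and the trifluoromethyl member, 2.25 Å, about the same. Then take the bond that closes at C6, the carbon with the varied group. In rising order of the length of C6-C4 at the transition state: the fluoro member, 2.22 Å, and the trifluoromethyl member, 2.23 Å, about the same; the bromo member, 2.27 Å, and the methyl member, 2.29 Å, about the same. Does the C6-C4 distance at the transition state go along with the barrier?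

Among the four members, in every pair that differs in both, the lower barrier in electronic energy above the separated molecules at ωB97M-V/def2-TZVP//B3LYP-D3(BJ)/def2-SVP in the gas phase goes with the longer C6-C4 distance at the transition state; in two further pairs the barrier differs though that distance does not.

The two distances can also be set next to each other inside one member. C5-C3 at the transition state of the methyl member, 2.17 Å, is shorter than C6-C4, 2.29 Å. C5-C3 at the transition state of the fluoro member, 2.25 Å, and C6-C4, 2.22 Å, are about the same. C5-C3 at the transition state of the bromo member, 2.19 Å, is shorter than C6-C4, 2.27 Å. C5-C3 at the transition state of the trifluoromethyl member, 2.25 Å, and C6-C4, 2.23 Å, are about the same. Which of the two new bonds has come further in the methyl member? At the transition state of the methyl member, C5-C3 and C6-C4 are about equally far along. And in the fluoro member? At the transition state of the fluoro member, C6-C4 and C5-C3 are about equally far along. The bromo member gets the same question, and here C5-C3 and C6-C4 are about equally far along at the transition state of the bromo member.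

Now the charges, beginning on the chloroquinone side of the forming bonds. For the atom that receives C6, the calculation has C4 with a charge of -0.20 e at the transition state of the methyl member, and beside it C4 with a charge of -0.18 e at the transition state of the trifluoromethyl member. For the atom at the other new bond, the chlorine-bearing carbon, it has C3 with a charge of -0.04 e at the transition state of the methyl member, and beside it C3 with a charge of -0.05 e at the transition state of the trifluoromethyl member. Then turn to the atom that carries the varied group, where the four members can be read in one line. In rising order of the charge on C6 at the transition state: the bromo member, -0.17 e, and the trifluoromethyl member, -0.16 e, about the same; the methyl member, -0.06 e; the fluoro member, 0.20 e. Does the charge on C6 at the transition state go along with the barrier?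

Among the four members, in three of the four pairs that differ in both, the lower barrier in electronic energy above the separated molecules at ωB97M-V/def2-TZVP//B3LYP-D3(BJ)/def2-SVP in the gas phase goes with the more positive charge on C6 at the transition state, in the other one with the more negative; in one further pair the barrier differs though that charge does not.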